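`O=c1o[c:1](-c2ccccc2)[cH:8][cH:4][cH:5]1.Cl[C:9]#[CH:6]>>O=C1O[C@@:1]2(c3ccccc3)[CH:8]=[CH:4][C@@H:5]1[CH:6]=[C:9]2Cl`

`O=c1o[c:1](-c2ccccc2)[cH:8][cH:4][cH:5]1.C[C:9]#[CH:6]>>C[C:9]1=[CH:6][C@H:5]2C(=O)O[C@:1]1(c1ccccc1)[CH:8]=[CH:4]2`

The two reactions drawn here belong to one class: read from left to right, each is a Diels-Alder reaction of a 2-pyrone with an alkyne.

One swap between the two drawings: the chloro member carries a chlorine on C9, the methyl member a methyl group on C9. That makes the alkyne chloroethyne in one and propyne in the other; the pyrone partner is identical. The pyrone is a six-membered ring lactone: ring oxygen, carbonyl carbon, four further ring carbons, and a phenyl group on the ring carbon next to the oxygen. Going by labels, C1 holds the phenyl and the ring oxygen, and C8, C4 and C5 then run round to the carbonyl carbon. The alkyne is terminal: C6 holds a hydrogen, C9 the varied group.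

In both members two bonds form, C5-C6 and C1-C9, and nothing breaks as drawn. The diene is the run C1, C8, C4, C5: C4-C8 rises to a double bond, while C5-C4 and C8-C1 each drop to a single bond. C6-C9, a triple bond in the alkyne, is a double bond in the product. The varied group sits directly on a reacting atom: C9 gains its new bond to C1, the phenyl-bearing carbon. Each product is a bicyclic lactone with bridgeheads C1 and C5, linked by three two-atom bridges: the ring oxygen with the carbonyl carbon, C8 with C4, and C9 with C6. The chlorine or methyl group stays on C9, an alkene carbon next to C1.

The energies in both media rest on the geometries optimised in the gas phase; either member's barrier starts from the separated molecules; all barriers here are electronic energies from one level, B3LYP-D3(BJ)/def2-SVP; gaps of 1.0 kcal/mol or less are left uncalled.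

In the gas phase the calculation gives 18.6 kcal/mol for the chloro member and 20.2 kcal/mol for the methyl member: the two lie 1.6 kcal/mol apart, and the chloro member has the lower barrier.

The chloro member's barrier stands at 19.7 kcal/mol and the methyl member's at 22.0 kcal/mol in a conductor-like polarizable continuum model of acetonitrile: the two lie 2.3 kcal/mol apart, and the chloro member has the lower barrier.

From the gas phase to the conductor-like model of acetonitrile the chloro member's barrier moves by +1.1 kcal/mol and the methyl member's by +1.8 kcal/mol; the gap, the methyl member's barrier less the chloro member's, goes from +1.6 kcal/mol to +2.3 kcal/mol: a move of 0.7 kcal/mol.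

With 533 pairs of 315 reactions of this class counted, 1.2 kcal/mol is the median size of a barrier's move and 0.5 kcal/mol that of a gap's; eight of ten gaps move by 0.9 kcal/mol or less; counted over the 344 pairs whose gap is called in the gas phase: the same order in the conductor-like model of acetonitrile in 308, the other order in none, too close to call in 36; this pair is among those counted.

As for a further pair of this class, the gap in the conductor-like model of acetonitrile is estimated as the gap in the gas phase, plus or minus 0.9 kcal/mol in eight cases of ten; against a gap's 0.5 kcal/mol, a barrier's own median move is 1.2 kcal/mol: twice as much or more; these numbers are on the change of medium alone, not on how true the continuum model is.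

This pair's gap moves by 0.7 kcal/mol, within the 0.9 kcal/mol that eight of ten keep; the chloro member has the lower barrier in the gas phase and in the conductor-like model of acetonitrile alike: the order holds.

How often such an estimate holds was counted on some computed cases of the class; for further cases it may hold less often.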